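`Cc1cccc([C:4]#[N+:3][S-:6])c1.Cl[C:9]#[CH:7]>>Cc1cccc(-[c:4]2[n:3][s:6][c:9](Cl)[cH:7]2)c1`

`Cc1cccc([C:4]#[N+:3][S-:6])c1.Br[C:9]#[CH:7]>>Cc1cccc(-[c:4]2[n:3][s:6][c:9](Br)[cH:7]2)c1`

The two reactions drawn here belong to one class: read from left to right, each is a 1,3-dipolar cycloaddition of a nitrile sulfide to an alkyne.

Same in both: the nitrile sulfide `Cc1cccc([C:4]#[N+:3][S-:6])c1` and the way it joins the alkyne. This partner is a benzene ring carrying a methyl group and, meta to it, the chain C4, N3, S6. C4 is bonded to the ring and triple-bonded to N3; N3 has the formal plus charge and S6 the formal minus charge. The other partner is a terminal alkyne, with hydrogen on C7 and a halogen on C9: `[CH:7]#[C:9]Cl` in the chloro member, `[CH:7]#[C:9]Br` in the bromo member. Two bonds form, C4-C7 and S6-C9, and none breaks as drawn. C4-N3 and C7-C9 are triple bonds in the reactants and ring bonds in the product. The one group changed is the halogen on C9, chlorine in the chloro member and bromine in the bromo member. It stands directly on a reacting atom: C9 is one end of the new S6-C9 bond. Each product is an isothiazole, a five-membered ring with nitrogen and sulfur side by side, carrying the methylphenyl group on C4 and the halogen on C9: `Cc1cccc(-c2cc(Cl)sn2)c1` from the chloro member, `Cc1cccc(-c2cc(Br)sn2)c1` from the bromo member.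

At 1.0 kcal/mol or less a gap counts as too close to call; both kinds of energy are asked on one set of geometries, optimised at B3LYP-D3(BJ)/def2-SVP, with the harmonic frequencies from there; a barrier means, for both members, the height above the separated molecules; the level and the medium stay the same throughout: B3LYP-D3(BJ)/def2-SVP, in the gas phase; the free energies are for 298.15 K, each molecule taken as an ideal gas at 1 atm; two freely moving molecules have become one body at the saddle point, which trades translation and rotation for vibration, and the free energy counts this trade where the electronic energy does not.

The chloro member's barrier stands at 8.5 kcal/mol and the bromo member's at 8.1 kcal/mol in electronic energy; with 0.4 kcal/mol between the two, the barriers are too close to call.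

For the chloro member the barrier in free energy is 19.6 kcal/mol, for the bromo member it is 18.5 kcal/mol: the two lie 1.1 kcal/mol apart, and the bromo member has the lower barrier.

The chloro member's barrier moves by +11.1 kcal/mol from electronic energy to free energy, the bromo member's by +10.4 kcal/mol; the bromo member's barrier less the chloro member's makes a gap of -0.4 kcal/mol before the change and of -1.1 kcal/mol after, a move of 0.7 kcal/mol.

Across 312 counted pairs of 247 reactions in this class, the same change of the kind of energy moves a barrier by 11.5 kcal/mol in the median and a pair's gap by 0.4 kcal/mol, sizes without sign; eight of ten gaps move by 1.0 kcal/mol or less; where the gap is called in electronic energy, in 99 pairs, the order holds in free energy in 73, turns in none and is too close to call in 26; this pair is one of those counted.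

As for a further pair of this class, what the gap is in electronic energy serves as the estimate in free energy, and 1.0 kcal/mol is what eight of ten keep within; the barriers themselves move at least twice as far: 11.5 kcal/mol in the median against 0.4 kcal/mol; what is counted is how the change of the kind of energy carries through a pair, not the error of the harmonic treatment.

This pair's own move of the gap, 0.7 kcal/mol, lies within the 1.0 kcal/mol of eight in ten; the order of the two is too close to call in electronic energy and called in free energy, with the bromo member the lower.

How often such an estimate holds was counted on some computed cases of the class; for further cases it may hold less often.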